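The reactant `Oc1ccc(/[CH:9]=[CH:5]/[O:8][CH2:4][CH:2]=[CH2:1])cc1` is an allyl vinyl ether. O8 links the methylene C4 of the allyl group to the vinyl carbon C5. The other vinyl carbon, C9, carries a phenyl ring with a hydroxy group at its para position. The allyl end C1 bears only hydrogens.

Which bonds must change to reach `Oc1ccc([C@@H:9]([CH2:1][CH:2]=[CH2:4])[CH:5]=[O:8])cc1`? C9-C1 forms and O8-C4 breaks. C5-O8 rises to a double bond, which makes the aldehyde, and C4-C2 rises to a double bond as well. C9-C5 drops to a single bond, and C2-C1 drops to a single bond. The reacting atoms form a ring of six atoms at the transition state, in the boat shape.

How high would one place this saddle point from the structures alone? The forecaster reasoned that the boat should cost extra over the chair because of eclipsing and poorer overlap across the new bond. It thought that the aryl group on C9 would trim the barrier somewhat by stabilising partial charge separation. For the reaction energy, the forecaster argued that trading a carbon-carbon double bond for a carbonyl group should pay clearly. It expected the loss of conjugation between the vinyl double bond and the ring to take back part of that gain.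

An energy needs its convention stated: the level is ωB97M-V/def2-TZVP//B3LYP-D3(BJ)/def2-SVP in the gas phase and the energies are given in electronic energy, unless something else is named; a barrier is counted from the reactant at its lowest located minimum. The saddle point then stands at a barrier in electronic energy above the reactant at its lowest located minimum at ωB97M-V/def2-TZVP//B3LYP-D3(BJ)/def2-SVP in the gas phase that comes to 35.5 kcal/mol. On the height of the step, the blind forecast of 32.0 kcal/mol for the barrier in electronic energy above the reactant at its lowest located minimum at ωB97M-V/def2-TZVP//B3LYP-D3(BJ)/def2-SVP in the gas phase was 3.5 kcal/mol too low. The blind forecast of -16.0 kcal/mol for the reaction energy in electronic energy between the separate, relaxed molecules of the two sides at ωB97M-V/def2-TZVP//B3LYP-D3(BJ)/def2-SVP in the gas phase was 1.2 kcal/mol too high, which counts as a hit.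

What do the other kinds of energy make of the same saddle point? As the vibrations come in, going from electronic energy to electronic energy with zero-point energy at B3LYP-D3(BJ)/def2-SVP in the gas phase lowers the barrier, counted from the reactant at its lowest located minimum, by 1.8 kcal/mol. One kind further, going from electronic energy to enthalpy at B3LYP-D3(BJ)/def2-SVP in the gas phase lowers the barrier, counted from the reactant at its lowest located minimum, by 2.1 kcal/mol. With the entropy included, the calculation arrives at a barrier in free energy (harmonic, 1 atm) above the reactant at its lowest located minimum at ωB97M-V/def2-TZVP//B3LYP-D3(BJ)/def2-SVP in the gas phase that comes to 34.8 kcal/mol.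

How are the soft vibrations handled? In the treatment after Grimme each vibration's entropy lies between that of a harmonic oscillator and that of a free rotor, closer to the rotor the softer the vibration is, while zero-point energy and enthalpy stay harmonic. Treated this way, the step has a barrier in free energy (low modes after Grimme, 1 atm) above the reactant at its lowest located minimum at ωB97M-V/def2-TZVP//B3LYP-D3(BJ)/def2-SVP in the gas phase that comes to 34.4 kcal/mol. At the other standard state the same treatment yields a barrier in free energy (low modes after Grimme, 1 M) above the reactant at its lowest located minimum at ωB97M-V/def2-TZVP//B3LYP-D3(BJ)/def2-SVP in the gas phase that comes to 34.4 kcal/mol.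

From where is the count taken? The path itself ends in a minimum on the reactant side, and from that point the computed climb is a barrier in electronic energy above the minimum at the reactant end of the path at ωB97M-V/def2-TZVP//B3LYP-D3(BJ)/def2-SVP in the gas phase that comes to 35.5 kcal/mol.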